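Start with the groups on the reacting atoms in `CO[C:4](=[CH2:9])[O:1][CH2:3][C:7]#[C:8]CC#N>>CO[C:4]([CH2:9][C:8](CC#N)=[C:7]=[CH2:3])=[O:1]`. C4 carries two oxygens, that of a methoxy group and O1, and its double bond runs out to the methylene end C9. O1 is tied to the methylene C3, C3 is joined to the alkyne carbon C7, and the other alkyne carbon, C8, holds the group that varies: a cyanomethyl group here, a cyclopentyl ring in `[CH2:9]=[C:4](OC)[O:1][CH2:3][C:7]#[C:8]C1CCCC1`. Everything else is the same in the two molecules. The drawing has C9-C8 forming and O1-C3 breaking, so the varied group sits directly on an atom of the new bond. The reacting atoms form a ring of six atoms at the transition state.

The forecaster reasoned that electron density would flow from the C9 end toward the alkyne in the transition state. It reasoned that the cyanomethyl group would draw density from C8 and make that carbon a better acceptor. The forecaster expected a cyclopentyl ring to do the opposite, as an alkyl donor on C8. It also argued that the branched ring would stand in the way of C9, while the cyanomethyl arm could rotate clear. The forecaster expected neither effect to be large. It concluded that the cyanomethyl member should have the lower barrier, and it guessed a size for the gap.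

The level is ωB97M-V/def2-TZVP//B3LYP-D3(BJ)/def2-SVP in the gas phase, the energies are given in electronic energy and a barrier is counted from the reactant at its lowest located minimum, unless something else is named. The blind forecast that the cyanomethyl member would have the lower barrier holds: the barrier in electronic energy above the reactant at its lowest located minimum at ωB97M-V/def2-TZVP//B3LYP-D3(BJ)/def2-SVP in the gas phase for the cyclopentyl member, 26.3 kcal/mol, is higher than that for the cyanomethyl member, 24.2 kcal/mol. On the size of the gap, the blind forecast of 2.0 kcal/mol for the gap by which the cyanomethyl member would lie below the other, both barriers taken in electronic energy above the reactant at its lowest located minimum at ωB97M-V/def2-TZVP//B3LYP-D3(BJ)/def2-SVP in the gas phase, came out 0.1 kcal/mol too small, which counts as a hit. From one member to the other, the barrier in electronic energy above the reactant at its lowest located minimum at ωB97M-V/def2-TZVP//B3LYP-D3(BJ)/def2-SVP in the gas phase of the cyclopentyl member lies 2.1 kcal/mol above that of the cyanomethyl member.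

The group stands on C8. The bond to look at next is C9-C8, the new bond at that carbon. C9-C8 at the transition state of the cyanomethyl member, 2.23 Å, is shorter than that bond at the transition state of the cyclopentyl member, 2.29 Å. Bond orders are Wiberg bond orders in the IAO basis, at B3LYP-D3(BJ)/def2-SVP. The share of its change in bond order that C9-C8 has made at the transition state of the cyanomethyl member, 31%, and that at the transition state of the cyclopentyl member, 29%, are about the same.

Now the breaking bond. O1-C3 starts at C3, two atoms along the chain from C8, with C7 between them. O1-C3 at the transition state of the cyclopentyl member, 1.74 Å, is longer than that bond at the transition state of the cyanomethyl member, 1.65 Å. The share of its change in bond order that O1-C3 has made at the transition state of the cyclopentyl member, 39%, is larger than that at the transition state of the cyanomethyl member, 30%. Reading the two bonds of one molecule against each other, C9-C8 and O1-C3 are about equally far along at the transition state of the cyanomethyl member. For the place of the saddle point along the path, the transition state is early in both members.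

The step ends at the allene `[CH2:3]=[C:7]=[C:8](CC#N)[CH2:9][C:4](=[O:1])OC` and at its cyclopentyl counterpart `[CH2:3]=[C:7]=[C:8]([CH2:9][C:4](=[O:1])OC)C1CCCC1`, each with an ester group where C4 held its two ether links. The reaction energy in electronic energy between the reactant and the product, each at its lowest located minimum at ωB97M-V/def2-TZVP//B3LYP-D3(BJ)/def2-SVP in the gas phase for the cyclopentyl member, -37.0 kcal/mol, is higher than that for the cyanomethyl member, -44.1 kcal/mol.

Does a bond distance at the transition state go along with the barrier here?

In this pair the lower barrier in electronic energy above the reactant at its lowest located minimum at ωB97M-V/def2-TZVP//B3LYP-D3(BJ)/def2-SVP in the gas phase goes with the shorter O1-C3 distance at the transition state.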